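The bonds to be made and broken are read from the two structures of `C=[C:6]([C:8](N)=O)[C:1](C)=[O:2]>>C=[C:6]=[C:1](C)[O:2][C:8](N)=O`: C8-O2 forms and C8-C6 breaks. Its class: steps of two public data sets, computed anew, in which bonds between the same elements form, break and change their order in the same pattern. The reactant, `C=[C:6]([C:1](C)=[O:2])[C:8](N)=O`, is an open-chain terminal alkene, and reactant and product are isomers: one molecule enters the step and one molecule leaves it. The internal alkene carbon, C6, is doubly bonded to the methylene end and carries no hydrogen. Its two single bonds lead to two carbonyl carbons. One is C1, the carbon of the acetyl group, which bears a methyl group and the carbonyl oxygen O2. The other is C8, the carbon of the primary amide group, which bears an amino group and a carbonyl oxygen of its own. In the reactant, O2 and C8 stand three bonds apart, along the chain through C1 and C6. The step takes the amide carbon, with its amino group and its oxygen, off carbon C6 and places it on oxygen O2. In the same step C1-C6 rises to a double bond and C1-O2 drops to a single bond. No hydrogen atom changes its place, and the bonds to the methyl group and the amino group stay as drawn. At the saddle point the reacting atoms C8, O2, C1 and C6 form a ring of four atoms. The product, `C=[C:6]=[C:1](C)[O:2][C:8](N)=O`, is an allene with C6 at its centre, doubly bonded to the methylene carbon and to C1; C1 now bears the methyl group and O2, and O2 links it to C8, the carbon of a new carbamate group. Electronic energies in the gas phase, barriers from the minimum at the reactant end of the path; both levels on geometries from B3LYP-D3(BJ)/def2-SVP. The barrier of this step: 77.2 kcal/mol at M06-2X/def2-TZVP; 75.5 kcal/mol at ωB97M-V/def2-TZVP; the move, -1.7 kcal/mol. For that change the class's median is -0.4 kcal/mol over 241 steps computed alike; eight of ten lie between -1.3 kcal/mol and +0.7 kcal/mol; this step lies under the lower end of that span. Between M06-2X/def2-TZVP and ωB97M-V/def2-TZVP the class's median move is small, -0.4 kcal/mol: on a next step of this class computed alike it is the allowance that counts: 1.1 kcal/mol around the barrier at M06-2X/def2-TZVP with the median added, as in eight of ten or more of these steps. For this step the sum did not come within the allowance: 76.8 kcal/mol, 1.3 kcal/mol from its barrier at ωB97M-V/def2-TZVP; taken as it is, the barrier at M06-2X/def2-TZVP misses that at ωB97M-V/def2-TZVP by 1.7 kcal/mol; this step is one of the 241 steps counted.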